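Notes to self on this ring closure. Start with what is drawn: `CO[Si](OC)(OC)[C:3](/[CH:6]=[CH:2]\[CH:4]=[CH2:8])=[O:9]`. C3 is a carbonyl carbon, double-bonded to O9, and it carries a silicon atom that bears three methoxy groups. On its other side C3 is joined to C6, and the chain runs on through C2 and C4 to C8, a plain methylene end with nothing on it but hydrogen. The double bond between C6 and C2 is drawn with C3 and C4 on the same side. The product is `CO[Si](OC)(OC)[C:3]1=[CH:6][CH:2]=[CH:4][CH2:8][O:9]1`, a six-membered ring that holds one oxygen and keeps the silyl group on C3.

Bookkeeping of the bonds. C8-O9 forms, and that is the only new bond; no bond breaks. C4-C2 rises to a double bond and C6-C3 rises to a double bond. C8-C4 drops to a single bond, C2-C6 drops to a single bond, and C3-O9 drops to a single bond.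

Now what a forecaster who saw only the structures made of it. The forecaster reasoned that this is a six-electron electrocyclic closure of the oxygen-containing triene chain. It reasoned that the drawn geometry at the middle double bond should let the two ends meet with no isomerization beforehand. The forecaster thought the silyl group would make the carbonyl oxygen somewhat keener to attack C8, and that the methoxy groups on silicon would take part of that effect back. It reasoned that the bare methylene end should cost nothing extra at the new bond, so the barrier was expected to come out somewhat under that of an all-carbon closure of this type. The forecaster argued that bond making and the shift of the double bonds would happen within one cyclic array, so it expected a central transition state and a path in a single stage with no intermediate.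

On to the calculation, conventions up front: the level is B3LYP-D3(BJ)/def2-SVP in the gas phase and the energies are given in electronic energy, unless something else is named; a barrier is counted from the minimum at the reactant end of the path. For anything on bonding, the bond orders are of Wiberg's kind, in the IAO basis.

What to watch along the path is the gap between the methylene end and the carbonyl oxygen. At the top of the profile, 43% into the stretch of the path in which the bonds change, the electronic energy at B3LYP-D3(BJ)/def2-SVP in the gas phase stands at 11.6 kcal/mol above the minimum at the reactant end of the path; C8-O9 is 2.02 Å long (bond order 0.37). As for the height of that top, the path's own level has a barrier in electronic energy above the minimum at the reactant end of the path at B3LYP-D3(BJ)/def2-SVP in the gas phase that comes to 11.6 kcal/mol. A single-point check beside it yields a barrier in electronic energy above the minimum at the reactant end of the path at ωB97M-V/def2-TZVP//B3LYP-D3(BJ)/def2-SVP in the gas phase that comes to 11.6 kcal/mol. On the height: the blind forecast of 22.0 kcal/mol for the barrier in electronic energy above the minimum at the reactant end of the path at B3LYP-D3(BJ)/def2-SVP in the gas phase was 10.4 kcal/mol too high.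

Where along the bond changes does the top sit? The blind forecast that the transition state would be central does not hold: judged by how far the bond changes have come, the transition state is early.

Next, look at the same contact close to the product end, where the ring should be recognisable. There, 94% into the stretch of the path in which the bonds change, the electronic energy at B3LYP-D3(BJ)/def2-SVP in the gas phase stands at 2.8 kcal/mol below the minimum at the reactant end of the path; C8-O9 is 1.53 Å long (bond order 0.86).

Last question, the shape of the whole path. The blind forecast that the path would run in one stage holds: along the path the bonds change in one stage.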